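The reaction as drawn for the allyl member is `C=CC[N+:1](=[CH2:8])[O-:7].N#C/[CH:4]=[CH:6]\C#N>>C=CC[N:1]1[CH2:8][C@@H:4](C#N)[C@@H:6](C#N)[O:7]1`. The dipole `C=CC[N+:1](=[CH2:8])[O-:7]` has a methylene end at C8 and an oxygen at O7, both bonded to N1, and N1 also bears the allyl group. Its partner `N#C/[CH:4]=[CH:6]\C#N` is an alkene with one cyano group on C4 and one on C6. The second member starts from `[CH2:8]=[N+:1]([O-:7])CC` and the same alkene, with an ethyl group on N1 in place of the allyl group. Two bonds form in each member, C8-C4 and O7-C6, and a ring of five atoms closes through N1. In the drawing, C8-N1 and C4-C6 each drop to a single bond. The group that was changed stands on N1, next to C8 and O7, the two atoms of the dipole that gain a new bond. The carbon-carbon double bond of the allyl group stays outside the new ring.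

From these structures the forecaster reasoned that this remote alkene would exert little electronic influence on the forming bonds. It expected weak dispersion contacts from that alkene at the transition state. The forecaster thought the allyl group would also give up slightly more conformational freedom than the ethyl group. These two effects were expected to be small and to pull in opposite directions. The forecaster concluded that the two barriers would come out about the same. Any residual gap should be slight, and the allyl member would sit marginally below the ethyl member if a direction had to be named.

The level is ωB97M-V/def2-TZVP//B3LYP-D3(BJ)/def2-SVP in the gas phase, the energies are given in electronic energy and a barrier is counted from the separated molecules, unless something else is named. The blind forecast that the two barriers would come out about the same does not hold: the barrier in electronic energy above the separated molecules at ωB97M-V/def2-TZVP//B3LYP-D3(BJ)/def2-SVP in the gas phase for the ethyl member, 7.5 kcal/mol, is higher than that for the allyl member, 6.3 kcal/mol. On the size of the gap, the blind forecast of 0.3 kcal/mol for the gap between the two barriers in electronic energy above the separated molecules at ωB97M-V/def2-TZVP//B3LYP-D3(BJ)/def2-SVP in the gas phase came out 0.9 kcal/mol too small. In the calculation, the barrier in electronic energy above the separated molecules at ωB97M-V/def2-TZVP//B3LYP-D3(BJ)/def2-SVP in the gas phase of the allyl member lies 1.2 kcal/mol below that of the ethyl member.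

The transition state of each member is exo, and the reacting atoms of each form a ring of five atoms. The questions now go to the two forming bonds that start at the neighbours of N1: how long are C8-C4 and O7-C6 in the two members, and how far has each come? By bond order is meant the Wiberg bond order in the IAO basis, at B3LYP-D3(BJ)/def2-SVP. The two members are about the same in the C8-C4 distance, the O7-C6 distance, the mean share of their change in bond order that the two forming bonds have made and the synchronicity, all at the transition state. Along the path, the transition state is central in both members.

The step ends in the ring, `C=CCN1C[C@@H](C#N)[C@@H](C#N)O1` for the allyl member and `CCN1C[C@H](C#N)[C@H](C#N)O1` for the ethyl member. For the energy of that step, the reaction energy in electronic energy between the separate, relaxed molecules of the two sides at ωB97M-V/def2-TZVP//B3LYP-D3(BJ)/def2-SVP in the gas phase for the ethyl member, -30.4 kcal/mol, is higher than that for the allyl member, -32.4 kcal/mol. Finally, the barrier in electronic energy above the separated molecules at B3LYP-D3(BJ)/def2-SVP in the gas phase for the allyl member, 2.2 kcal/mol, is lower than that for the ethyl member, 3.6 kcal/mol.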